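The structures as drawn, `C/[N:7]=[N+:5](\C)[N-:4]c1ccc(F)cc1.C[C:2]#[CH:1]>>C[N:7]1[N:5](C)[N:4](c2ccc(F)cc2)[CH:1]=[C:2]1C`, put a methyl group on N7, a second methyl group on N5 and a para-fluorophenyl group on N4, and on the alkyne side a methyl group on C2 and a hydrogen on C1. As drawn, from left to right, this step is a 1,3-dipolar cycloaddition of an azimine to an alkyne. In `C/[N:7]=[N+:5](\C)[N-:4]c1ccc(F)cc1` the three nitrogens form an open chain with N5 in the middle: N5 is joined to N7 by a double bond and to N4 by a single bond, and it carries the formal positive charge, while N4 carries the formal negative charge. The partner `[CH:1]#[C:2]C` is propyne, in which C1 is the terminal alkyne carbon and C2 is the internal one, joined to the methyl group. The two ends of the nitrogen chain, N7 and N4, are the atoms that bond to the alkyne. N7-C2 forms between the methyl-bearing nitrogen and the methyl-bearing alkyne carbon, and N4-C1 forms between the aryl-bearing nitrogen and the alkyne carbon that bears hydrogen. Two bonds form, and none breaks. N7-N5 drops to a single bond, and the triple bond C2-C1 becomes a double bond. The product `CC1=CN(c2ccc(F)cc2)N(C)N1C` is a ring of five atoms, three nitrogens and two carbons, and its drawing shows no formal charge. The zero of every barrier is the separated molecules; every barrier here is an electronic energy at B3LYP-D3(BJ)/def2-SVP; the structures are the gas-phase ones throughout, and a solvent model is laid on them in single-point calculations. From a conductor-like polarizable continuum model of acetonitrile to the SMD (solvation model based on density) continuum model of acetonitrile this step's barrier goes from 17.8 kcal/mol to 17.3 kcal/mol; that makes a shift of -0.5 kcal/mol. Across the 418 steps counted in this class, eight of ten shifts lie from -1.5 kcal/mol to -0.5 kcal/mol, around a median of -1.0 kcal/mol; this step belongs to those counted and lies at the upper edge of that span. If a further step of this class is in question, the estimate of the barrier in the SMD model of acetonitrile is the value in the conductor-like model of acetonitrile less 1.0 kcal/mol, in most cases within 0.5 kcal/mol, the span's greatest distance from the median; such a margin leaves each model's own error aside. Taking this step as the case, 17.8 kcal/mol less 1.0 kcal/mol is 16.8 kcal/mol; the calculation in the SMD model of acetonitrile gives 17.3 kcal/mol, so that 0.5 kcal/mol lies between the two, inside the margin; with nothing taken off the gap would be the same, 0.5 kcal/mol.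

How often such an estimate holds was counted on some computed cases of the class; for further cases it may hold less often.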